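`C[Se@@:9](=[O:4])[CH2:6]/[CH:5]=[CH:3]/c1ccccn1`

A methyl group, the doubly bonded oxygen O4 and the methylene carbon C6 sit on the selenium atom Se9 of the reactant; C6 is attached to the alkene carbon C5, and the other alkene carbon, C3, carries a pyridine ring and one hydrogen. The reaction as drawn is `C[Se@@:9](=[O:4])[CH2:6]/[CH:5]=[CH:3]/c1ccccn1>>C[Se:9][O:4][C@@H:3](c1ccccn1)[CH:5]=[CH2:6]`. As drawn, from left to right, this step is a [2,3]-sigmatropic rearrangement of an allylic sulfoxide or selenoxide (the Mislow-Evans type). The drawing fixes the configuration at Se9, and it shows the double bond between C3 and C5 as trans, with the pyridine ring and C6 on opposite sides. The pyridine ring has six members, one of them nitrogen. It is joined to the chain through the ring carbon next to that nitrogen. Neither the ring nor the methyl group on selenium has a bond among those that change. Reactant and product hold the same atoms, so nothing is lost or taken up. Five bonds change between the labelled atoms. The bond C3-O4 forms, joining the oxygen to the chain end that carries the pyridine ring. The bond C6-Se9 breaks, at the opposite end of the same three-carbon chain. C5-C6 rises to a double bond, C3-C5 drops to a single bond, and Se9-O4 drops to a single bond. At the saddle point the reacting atoms C3, C5, C6, Se9 and O4 form a ring of five atoms. In the product, C3 is a stereocentre bearing O4, a hydrogen, the pyridine ring and a terminal vinyl group, and the selenium bears the methyl group and O4. Electronic energies in the gas phase, barriers from the reactant at its lowest located minimum; both levels on geometries from B3LYP-D3(BJ)/def2-SVP. Between B3LYP-D3(BJ)/def2-SVP and B3LYP-D3(BJ)/def2-TZVP this step's barrier moves by +2.6 kcal/mol: from 8.4 kcal/mol to 11.0 kcal/mol. That move has a median of +5.9 kcal/mol in its class (99 steps computed alike) and runs from +2.4 kcal/mol to +7.2 kcal/mol in eight of ten: this step lies inside that span. Add the class's median to a barrier at B3LYP-D3(BJ)/def2-SVP: in eight of ten or more of these steps the sum lay within 3.5 kcal/mol of the barrier at B3LYP-D3(BJ)/def2-TZVP; on a next step of the class allow for as much. For this step too the sum came within the allowance: 14.3 kcal/mol, 3.3 kcal/mol from its barrier at B3LYP-D3(BJ)/def2-TZVP; without the median added the miss is 2.6 kcal/mol; this step is itself among the 99 steps counted.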